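A: Take `C[C:9](=[S:7])[O:8][c:2]1ccccc1-c1ccoc1>>C[C:9]([S:7][c:2]1ccccc1-c1ccoc1)=[O:8]`: how high is the barrier, and how much does that number depend on the level of theory?

B: Begin with the bonds that have to change. C2-S7 forms and C2-O8 breaks: the ring carbon C2 trades O8 for S7. Count the neighbours to see this. In the reactant, O8 is bonded to C2 and to C9, while S7 is bonded to C9 alone. In the product, S7 is bonded to C2 and to C9, while O8 is bonded to C9 alone. O8-C9 rises to a double bond, and C9-S7 drops to a single bond. As drawn, C9 keeps its bonds to both O8 and S7 on each side of the arrow, and it keeps its methyl group. The six-membered ring that holds C2 has, on the neighbouring carbon, a five-membered ring with one oxygen in it, and the drawn change touches neither ring.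

As drawn, from left to right, this step is a 1,3 shift of an aryl group from oxygen to sulfur in O-aryl thiono compounds.

Now to your question. A barrier is always a barrier at some level. The saddle point and the minima on both sides were optimised at B3LYP-D3(BJ)/def2-SVP. Every other level here is a single point on that set of geometries: an energy taken on structures already found, with no new optimisation. Three things are open. What does each of the other levels do to the barrier? How high is the barrier at each of them? And what is the reaction energy at each?

Here the level is B3LYP-D3(BJ)/def2-SVP in the gas phase, energies are told in electronic energy and a barrier is measured from the reactant at its lowest located minimum, save where something else is named.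

Take the shifts one at a time. First comes the swap of one functional for another: set against B3LYP-D3(BJ)/def2-SVP, PBE0-D3(BJ)/def2-SVP//B3LYP-D3(BJ)/def2-SVP moves the barrier, counted from the reactant at its lowest located minimum, by 1.0 kcal/mol: the two values count as about the same; both barriers are in electronic energy in the gas phase. The next swap brings in a third functional: set against B3LYP-D3(BJ)/def2-SVP, ωB97X-D/def2-SVP//B3LYP-D3(BJ)/def2-SVP raises the barrier, counted from the reactant at its lowest located minimum, by 4.4 kcal/mol; both barriers are in electronic energy in the gas phase. Now the basis set changes and the functional stays: set against B3LYP-D3(BJ)/def2-SVP, ωB97X-D/def2-TZVP//B3LYP-D3(BJ)/def2-SVP raises the barrier, counted from the reactant at its lowest located minimum, by 2.5 kcal/mol; both barriers are in electronic energy in the gas phase. One last functional remains, on that same basis set: set against B3LYP-D3(BJ)/def2-SVP, ωB97M-V/def2-TZVP//B3LYP-D3(BJ)/def2-SVP raises the barrier, counted from the reactant at its lowest located minimum, by 2.1 kcal/mol; both barriers are in electronic energy in the gas phase.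

Now the barriers themselves, in the same order. Carrying C2 from O8 to S7 starts from a 42.0 kcal/mol barrier in electronic energy above the reactant at its lowest located minimum at B3LYP-D3(BJ)/def2-SVP in the gas phase. The first single point brings a 43.0 kcal/mol barrier in electronic energy above the reactant at its lowest located minimum at PBE0-D3(BJ)/def2-SVP//B3LYP-D3(BJ)/def2-SVP in the gas phase. Next comes a 46.4 kcal/mol barrier in electronic energy above the reactant at its lowest located minimum at ωB97X-D/def2-SVP//B3LYP-D3(BJ)/def2-SVP in the gas phase. The change of basis set brings a 44.5 kcal/mol barrier in electronic energy above the reactant at its lowest located minimum at ωB97X-D/def2-TZVP//B3LYP-D3(BJ)/def2-SVP in the gas phase. The last of the five levels carries a 44.1 kcal/mol barrier in electronic energy above the reactant at its lowest located minimum at ωB97M-V/def2-TZVP//B3LYP-D3(BJ)/def2-SVP in the gas phase.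

What remains is the relation between the two ends of the step, the reactant and the product. In the same order, the calculation opens with a reaction energy that comes to -9.7 kcal/mol in electronic energy between the reactant and the product, each at its lowest located minimum at B3LYP-D3(BJ)/def2-SVP in the gas phase. The first single point has a reaction energy that comes to -10.1 kcal/mol in electronic energy between the reactant and the product, each at its lowest located minimum at PBE0-D3(BJ)/def2-SVP//B3LYP-D3(BJ)/def2-SVP in the gas phase. Next stands a reaction energy that comes to -9.1 kcal/mol in electronic energy between the reactant and the product, each at its lowest located minimum at ωB97X-D/def2-SVP//B3LYP-D3(BJ)/def2-SVP in the gas phase. The change of basis set brings a reaction energy that comes to -11.3 kcal/mol in electronic energy between the reactant and the product, each at its lowest located minimum at ωB97X-D/def2-TZVP//B3LYP-D3(BJ)/def2-SVP in the gas phase. The fifth level closes with a reaction energy that comes to -11.0 kcal/mol in electronic energy between the reactant and the product, each at its lowest located minimum at ωB97M-V/def2-TZVP//B3LYP-D3(BJ)/def2-SVP in the gas phase.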